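On seeing `C/[N:7]=[N+:5](\C)[N-:3]C(=O)C(F)(F)F.c1cncc([C:2]#[CH:9])c1>>C[N:7]1[N:5](C)[N:3](C(=O)C(F)(F)F)[C:2](c2cccnc2)=[CH:9]1`, the forecaster thought of the trifluoroacetyl group on N3 straight away. The forecaster reasoned that this group would pull density out of N3 and leave the dipole rather electrophilic.

As drawn, from left to right, this step is a 1,3-dipolar cycloaddition of an azimine to an alkyne. For the names used below, partner A is `C/[N:7]=[N+:5](\C)[N-:3]C(=O)C(F)(F)F`, which bears N3, N5 and N7, and partner B is `[CH:9]#[C:2]c1cccnc1`, which bears C2 and C9.

Reading the drawing for myself: N3 carries the trifluoroacetyl group, N5 and N7 each carry a methyl group, C2 carries the pyridyl ring and C9 carries the hydrogen. N7-C9 and N3-C2 are the two new bonds, and the drawn product is a five-membered ring made of N3, N5, N7, C9 and C2.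

With that dipole the forecaster expected the alkyne to act as the electron donor, with its largest donor coefficient at C9. It reasoned that this match would favour the N7-C9 contact. The forecaster also reasoned that the acyl group on N3 and the pyridyl ring on C2 would hold N3-C2 back, and that the methyl group on N7 and the hydrogen on C9 would leave N7-C9 freer. N3-C2 should therefore stay clearly longer than N7-C9 at the transition state.

For the barrier, the forecaster thought the acyl group would cost some reactivity by spreading the anionic charge. It expected conjugation in the alkyne and a strong energy release on closing the ring to help. It reasoned that the cost of bringing two molecules together would come on top of the electronic barrier. That strong release should keep the transition state from being late. The forecaster argued that the bond formation at N7-C9 would keep it from being very early. It concluded that the transition state would be central.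

Now the calculation. The optimised transition state has a single imaginary frequency of 377i cm-1. Its geometry has N7-C9 at 2.00 Å at the transition state. The forecast of 2.15 Å for N7-C9 was 0.15 Å too long, which counts as a hit. For the other forming bond the same structure has N3-C2 at 2.38 Å. The forecast of 2.35 Å for N3-C2 was 0.03 Å too short, which counts as a hit. The closed ring has N7-C9 at 1.41 Å at the product end of the path and N3-C2 at 1.45 Å.

Bond orders and charges come next, and a note on their meaning: charges are IAO charges and bond orders are Wiberg bond orders in the IAO basis, at B3LYP-D3(BJ)/def2-SVP. The new contacts carry a bond order of 0.41 for N7-C9 at the transition state and a bond order of 0.22 for N3-C2. The old framework shows a bond order of 1.32 for N7-N5, a bond order of 2.41 for C9-C2 and a bond order of 1.24 for N5-N3. N7-C9 has covered 38% of the way to its product bond order, and N3-C2 has covered 22% of the way to its product bond order. The two forming bonds have made 30% of their change in bond order on average. The blind forecast that the transition state would be central does not hold: the transition state is early.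

Charges, atom by atom. At the dipole's ends the calculation has -0.24 e on N7 at the reactant end of the path and -0.17 e on N7 at the transition state. The matching pair at the other end is -0.32 e on N3 at the reactant end of the path and -0.27 e on N3 at the transition state. On the alkyne carbons there is -0.23 e on C9 at the reactant end of the path and -0.19 e on C9 at the transition state, then -0.02 e on C2 at the reactant end of the path and -0.02 e on C2 at the transition state. Per molecule, the saddle point carries a net charge of -0.01 e on partner A at the transition state and a net charge of 0.01 e on partner B at the transition state. Across the frontier orbitals, the gap from the HOMO of partner A to the LUMO of partner B at B3LYP-D3(BJ)/def2-SVP, 5.5 eV, is larger than the gap from the HOMO of partner B to the LUMO of partner A at B3LYP-D3(BJ)/def2-SVP, 4.6 eV.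

Now the energy. Barriers are counted from the separated molecules; unless something else is named they are given in free energy (harmonic, 1 M), in the gas phase, at ωB97M-V/def2-TZVP//B3LYP-D3(BJ)/def2-SVP. Over the whole step the calculation gives a -44.1 kcal/mol reaction energy in free energy (harmonic, 1 M) between the separate, relaxed molecules of the two sides at ωB97M-V/def2-TZVP//B3LYP-D3(BJ)/def2-SVP in the gas phase. On the cost of reshaping the two molecules, the electronic distortion energy of partner A at B3LYP-D3(BJ)/def2-SVP in the gas phase, 10.8 kcal/mol, and that of partner B, 11.3 kcal/mol, are about the same. Once distorted, the two meet with an electronic interaction energy of -17.2 kcal/mol between the two distorted partners at the transition state at B3LYP-D3(BJ)/def2-SVP in the gas phase. The 10.8 kcal/mol of electronic energy to distort partner A, the 11.3 kcal/mol of electronic energy to distort partner B and the electronic interaction energy of -17.2 kcal/mol between them add up to the barrier of 4.9 kcal/mol in electronic energy above the separated molecules at B3LYP-D3(BJ)/def2-SVP in the gas phase. The climb itself comes out as a barrier in free energy (harmonic, 1 M) above the separated molecules at ωB97M-V/def2-TZVP//B3LYP-D3(BJ)/def2-SVP in the gas phase that comes to 25.4 kcal/mol. The blind forecast of 24.0 kcal/mol for the barrier in free energy (harmonic, 1 M) above the separated molecules at ωB97M-V/def2-TZVP//B3LYP-D3(BJ)/def2-SVP in the gas phase was 1.4 kcal/mol too low, which counts as a hit.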